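`Fc1ccccc1[C:3]#[N+:5][O-:7].C/[CH:6]=[CH:4]/C=O`

Two bonds have to be made: C3-C4 forms and O7-C6 forms. No bond is broken outright. The partners are `Fc1ccccc1[C:3]#[N+:5][O-:7]`, whose C3, N5 and O7 stand in a row, and `C/[CH:6]=[CH:4]/C=O`, whose C4 carries the aldehyde group and whose C6 carries the methyl group.

What becomes of the bonds in between? As drawn, the triple bond C3-N5 is a double bond in the product, and C4-C6 drops to a single bond. The product `C[C@H:6]1[O:7][N:5]=[C:3](c2ccccc2F)[C@@H:4]1C=O` holds a ring of five atoms as drawn, with the fluorophenyl group still on C3.

What does the saddle point look like? There the reacting atoms form a ring of five atoms, and the aldehyde's carbonyl group is s-trans to the reacting C4-C6 double bond. This structure and the minima on both sides were optimised at B3LYP-D3(BJ)/def2-SVP in the gas phase; every other level named below is a single point on those geometries.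

How high is the barrier, and how does its value depend on the level at which the energy is evaluated? A convention is needed before any value is given: what follows is electronic energy at B3LYP-D3(BJ)/def2-SVP in the gas phase wherever nothing else is named, with each barrier counted from the separated molecules.

What does leaving the geometry's own level do to the barrier? The levels are taken one after another by name. To begin, in electronic energy in the gas phase, the change from B3LYP-D3(BJ)/def2-SVP to B3LYP/def2-SVP//B3LYP-D3(BJ)/def2-SVP raises the barrier, counted from the separated molecules, by 8.3 kcal/mol.

And with the next level and its other basis set? Here, in electronic energy in the gas phase, the change from B3LYP-D3(BJ)/def2-SVP to PBE0-D3(BJ)/def2-TZVP//B3LYP-D3(BJ)/def2-SVP raises the barrier, counted from the separated molecules, by 3.1 kcal/mol.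

Two levels remain. For one of them, in electronic energy in the gas phase, the change from B3LYP-D3(BJ)/def2-SVP to ωB97M-V/def2-TZVP//B3LYP-D3(BJ)/def2-SVP raises the barrier, counted from the separated molecules, by 4.6 kcal/mol. For the other, in electronic energy in the gas phase, the change from B3LYP-D3(BJ)/def2-SVP to ωB97X-D/6-311+G(d,p)//B3LYP-D3(BJ)/def2-SVP raises the barrier, counted from the separated molecules, by 5.8 kcal/mol.

Which barriers stand behind these shifts? At the geometry's own level the calculation finds a barrier of 5.9 kcal/mol in electronic energy above the separated molecules at B3LYP-D3(BJ)/def2-SVP in the gas phase. Next in the same order comes a barrier of 14.2 kcal/mol in electronic energy above the separated molecules at B3LYP/def2-SVP//B3LYP-D3(BJ)/def2-SVP in the gas phase. The third value is a barrier of 9.0 kcal/mol in electronic energy above the separated molecules at PBE0-D3(BJ)/def2-TZVP//B3LYP-D3(BJ)/def2-SVP in the gas phase. The fourth single point yields a barrier of 10.5 kcal/mol in electronic energy above the separated molecules at ωB97M-V/def2-TZVP//B3LYP-D3(BJ)/def2-SVP in the gas phase. The series closes with a barrier of 11.7 kcal/mol in electronic energy above the separated molecules at ωB97X-D/6-311+G(d,p)//B3LYP-D3(BJ)/def2-SVP in the gas phase.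

What does the ring closure release, level by level? The geometry's own level has a reaction energy in electronic energy between the separate, relaxed molecules of the two sides at B3LYP-D3(BJ)/def2-SVP in the gas phase that comes to -38.5 kcal/mol. In the same order there is then a reaction energy in electronic energy between the separate, relaxed molecules of the two sides at B3LYP/def2-SVP//B3LYP-D3(BJ)/def2-SVP in the gas phase that comes to -30.4 kcal/mol. After it stands a reaction energy in electronic energy between the separate, relaxed molecules of the two sides at PBE0-D3(BJ)/def2-TZVP//B3LYP-D3(BJ)/def2-SVP in the gas phase that comes to -40.4 kcal/mol. The computed energies of the fourth level lead to a reaction energy in electronic energy between the separate, relaxed molecules of the two sides at ωB97M-V/def2-TZVP//B3LYP-D3(BJ)/def2-SVP in the gas phase that comes to -45.3 kcal/mol. The remaining level has a reaction energy in electronic energy between the separate, relaxed molecules of the two sides at ωB97X-D/6-311+G(d,p)//B3LYP-D3(BJ)/def2-SVP in the gas phase that comes to -41.2 kcal/mol.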